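Student: When someone quotes the barrier for this cycloaddition, which number do they mean?

Tutor: Let us look at the molecules before any number. One reactant is `[CH2:7]=[O+:6][O-:2]`, a chain of three heavy atoms: the methylene carbon C7, the central oxygen O6 with a formal positive charge, and the terminal oxygen O2 with a formal negative charge. The other reactant is `CC(=O)/[CH:1]=[CH:3]/Cl`. Its alkene carbon C1 carries the acetyl group, and its alkene carbon C3 carries the chlorine. In the product `CC(=O)[C@H:1]1[CH2:7][O:6][O:2][C@@H:3]1Cl` the bond C7-C1 forms and the bond O2-C3 forms. C7-O6 drops to a single bond, and C1-C3 drops to a single bond as well. The drawn product holds a five-membered ring with two neighbouring oxygens. The transition state has the exo shape with the enone s-cis.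

What would one expect from the structures alone? The forecaster reasoned that the three-atom partner is reactive by its nature and that the acetyl group activates the alkene. It therefore expected the saddle point to lie above the separated reactants. For the reaction energy, the forecaster argued that two pi bonds are traded for two sigma bonds, and it expected the ring to cost next to nothing, so that energy should be released.

Now a convention is needed, and here it is: energies are given in electronic energy at ωB97M-V/def2-TZVP//B3LYP-D3(BJ)/def2-SVP in the gas phase, unless something else is named, and a barrier is counted from the separated molecules. For this saddle point the calculation gives a barrier in electronic energy above the separated molecules at ωB97M-V/def2-TZVP//B3LYP-D3(BJ)/def2-SVP in the gas phase that comes to -3.6 kcal/mol. On the height of the saddle point, the blind forecast of 6.0 kcal/mol for the barrier in electronic energy above the separated molecules at ωB97M-V/def2-TZVP//B3LYP-D3(BJ)/def2-SVP in the gas phase was 9.6 kcal/mol too high. The whole step has a reaction energy in electronic energy between the separate, relaxed molecules of the two sides at ωB97M-V/def2-TZVP//B3LYP-D3(BJ)/def2-SVP in the gas phase that comes to -70.5 kcal/mol. The blind forecast of -48.0 kcal/mol for the reaction energy in electronic energy between the separate, relaxed molecules of the two sides at ωB97M-V/def2-TZVP//B3LYP-D3(BJ)/def2-SVP in the gas phase was 22.5 kcal/mol too high.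

The same geometries can be evaluated with other methods, and each gives its own value: the barrier in electronic energy above the separated molecules in the gas phase, always with the saddle point and the minima on both sides as optimised at B3LYP-D3(BJ)/def2-SVP, comes to -6.4 kcal/mol at B3LYP-D3(BJ)/def2-SVP, -0.7 kcal/mol at B3LYP/6-31G(d), -6.4 kcal/mol at B3LYP-D3(BJ)/6-31G(d) and -3.6 kcal/mol at ωB97M-V/def2-TZVP. Taking the geometry's own method as reference, set against B3LYP-D3(BJ)/def2-SVP, B3LYP/6-31G(d)//B3LYP-D3(BJ)/def2-SVP raises the barrier, counted from the separated molecules, by 5.8 kcal/mol, both in electronic energy in the gas phase. With the dispersion term kept, set against B3LYP-D3(BJ)/def2-SVP, B3LYP-D3(BJ)/6-31G(d)//B3LYP-D3(BJ)/def2-SVP moves the barrier, counted from the separated molecules, by 0.0 kcal/mol, which counts as about the same, both in electronic energy in the gas phase.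

The surroundings come next. For acetonitrile, going from the gas phase to a conductor-like polarizable continuum model of acetonitrile at B3LYP-D3(BJ)/def2-SVP, in electronic energy, raises the barrier, counted from the separated molecules, by 2.2 kcal/mol. With the other model of that solvent, going from the gas phase to the SMD (solvation model based on density) continuum model of acetonitrile at B3LYP-D3(BJ)/def2-SVP, in electronic energy, raises the barrier, counted from the separated molecules, by 1.6 kcal/mol. For toluene, going from the gas phase to a conductor-like polarizable continuum model of toluene at B3LYP-D3(BJ)/def2-SVP, in electronic energy, raises the barrier, counted from the separated molecules, by 1.1 kcal/mol. Finally, going from the gas phase to the SMD (solvation model based on density) continuum model of toluene at B3LYP-D3(BJ)/def2-SVP, in electronic energy, moves the barrier, counted from the separated molecules, by 1.0 kcal/mol, which counts as about the same.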